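Two bonds have to be made in `O=[N+]([O-])/[CH:5]=[CH:6]/[CH:4]=[CH2:8].Fc1ccc(C[CH:1]=[O:7])cc1>>O=[N+]([O-])[C@H:5]1[CH:6]=[CH:4][CH2:8][O:7][C@@H:1]1Cc1ccc(F)cc1`: C5-C1 and C8-O7. On the way, C5-C6 drops to a single bond, C4-C8 drops to a single bond and C1-O7 drops to a single bond, while C6-C4 rises to a double bond. The new ring as drawn has six atoms, C1, C5, C6, C4, C8 and O7, with the nitro group on C5 and the fluorinated benzyl group on C1. The step drawn here, read from left to right, is a hetero-Diels-Alder reaction of a diene with a heterodienophile.

How high is the saddle point of this step, and what does that height stand for? Which kind of energy does a given number belong to, and from which starting point is it counted? The convention comes first: energies are given in electronic energy at ωB97M-V/def2-TZVP//B3LYP-D3(BJ)/def2-SVP in the gas phase and a barrier is counted from the separated molecules, unless something else is named. The step then has a barrier of 20.9 kcal/mol at ωB97M-V/def2-TZVP//B3LYP-D3(BJ)/def2-SVP in the gas phase, in electronic energy, above the separated molecules.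

The bare electronic energy is the first rung, and the vibrations enter next. With zero-point energy included, the same saddle point has a barrier of 23.3 kcal/mol at ωB97M-V/def2-TZVP//B3LYP-D3(BJ)/def2-SVP in the gas phase, in electronic energy with zero-point energy, above the separated molecules. Passing to enthalpy, the step has a barrier of 22.1 kcal/mol at ωB97M-V/def2-TZVP//B3LYP-D3(BJ)/def2-SVP in the gas phase, in enthalpy, above the separated molecules. The harmonic free energy comes next, and here the step has a barrier of 38.3 kcal/mol at ωB97M-V/def2-TZVP//B3LYP-D3(BJ)/def2-SVP in the gas phase, in free energy (harmonic, 1 atm), above the separated molecules. The treatment of low modes after Grimme places each vibration's entropy between that of a harmonic oscillator and that of a free rotor, the closer to the rotor the softer the vibration, while zero-point energy and enthalpy stay harmonic. With that treatment the step has a barrier of 38.6 kcal/mol at ωB97M-V/def2-TZVP//B3LYP-D3(BJ)/def2-SVP in the gas phase, in free energy (low modes after Grimme, 1 atm), above the separated molecules. The standard state remains. Taken at the molar standard state, the harmonic free energy gives a barrier of 36.4 kcal/mol at ωB97M-V/def2-TZVP//B3LYP-D3(BJ)/def2-SVP in the gas phase, in free energy (harmonic, 1 M), above the separated molecules. The low-mode treatment at that standard state leads to a barrier of 36.7 kcal/mol at ωB97M-V/def2-TZVP//B3LYP-D3(BJ)/def2-SVP in the gas phase, in free energy (low modes after Grimme, 1 M), above the separated molecules.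

All of these numbers are counted from the separated molecules. The two partners also form a complex, the minimum at the reactant end of the path, and it offers a second starting point. Counted from there, the step has a barrier of 29.1 kcal/mol at ωB97M-V/def2-TZVP//B3LYP-D3(BJ)/def2-SVP in the gas phase, in electronic energy, above the complex of the two partners. In free energy with the low modes after Grimme and the molar standard state, the same saddle point stands at a barrier of 32.5 kcal/mol at ωB97M-V/def2-TZVP//B3LYP-D3(BJ)/def2-SVP in the gas phase, in free energy (low modes after Grimme, 1 M), above the complex of the two partners.

What remains is where the step leads, the ring of the product. The path ends with a reaction energy of -17.0 kcal/mol at B3LYP-D3(BJ)/def2-SVP in the gas phase, in electronic energy, between the minima at the two ends of the path. The step has a reaction energy of -20.8 kcal/mol at ωB97M-V/def2-TZVP//B3LYP-D3(BJ)/def2-SVP in the gas phase, in electronic energy, between the minima at the two ends of the path.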